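`Br[c:6]1[n:11][n:3][cH:8][n:7][n:10]1.C[C:4]#[CH:5]>>C[C:4]1=[CH:5][C@H:8]2[N:3]=[N:11][C@:6]1(Br)[N:10]=[N:7]2`

`c1coc(-[c:6]2[n:11][n:3][cH:8][n:7][n:10]2)c1.C[C:4]#[CH:5]>>C[C:4]1=[CH:5][C@H:8]2[N:3]=[N:11][C@:6]1(c1ccco1)[N:10]=[N:7]2`

Taken from left to right as drawn, each of the two reactions is a Diels-Alder reaction of an azine with an alkyne.

One group is changed between the two structures: the bromine on C6 of the bromo member is, in the 2-furyl member, a furan ring joined through the carbon next to its oxygen. The left-hand side of each reaction holds two molecules. One is a six-membered ring of four nitrogens and two carbons, with C6 and C8 opposite each other and a hydrogen on C8. The other is propyne, whose triple bond joins C4, which carries the methyl group, to C5, which carries a hydrogen. The right-hand side holds one bicyclic molecule, in which three bridges of two atoms each link C6 and C8: N11-N3, N10-N7 and C4-C5. In both members the right-hand side has two new bonds, C6-C4 and C8-C5, and no link between atoms is gone. C4-C5 is a double bond there. N10-N7 and N11-N3 each rise to a double bond. C6-N10, C6-N11, N7-C8 and N3-C8 each drop to a single bond. The changed group sits directly on C6 on both sides, and C6 is an atom whose bonds change: a member of the flat-drawn ring on the left, a bridgehead bonded to C4, N10 and N11 on the right.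

Reaction energies are ranked with their signs, the more negative being the lower, and not ranked at 1.0 kcal/mol or less apart; the four reaction energies are electronic energies, computed for the gas phase; reactants and products keep the structures optimised at B3LYP-D3(BJ)/def2-SVP, at whichever level their energy is computed; for both members the reaction energy is taken between the separate, relaxed molecules of the two sides, right-hand side less left-hand side.

Taken at B3LYP-D3(BJ)/def2-SVP, the reaction energy is -39.8 kcal/mol in the bromo member's case and -35.5 kcal/mol in the 2-furyl member's: a difference of 4.3 kcal/mol, and the bromo member lies lower.

For the reaction energy at B3LYP-D3(BJ)/def2-TZVP the calculation returns -35.1 kcal/mol for the bromo member and -30.8 kcal/mol for the 2-furyl member; the two differ by 4.3 kcal/mol, with the bromo member the lower.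

Subtracting the bromo member's reaction energy from the 2-furyl member's gives the energy of a formal exchange: the 2-furyl member's reaction forwards, the bromo member's backwards.

The bromo member's reaction energy shifts by +4.7 kcal/mol between B3LYP-D3(BJ)/def2-SVP and B3LYP-D3(BJ)/def2-TZVP; the 2-furyl member's shifts by +4.7 kcal/mol; the difference is +4.3 kcal/mol both times: unchanged to the tenth.

For this class the count runs over 100 pairs, which draw on 84 reactions: the median sizes are 4.9 kcal/mol for the shift of a reaction energy and 0.6 kcal/mol for the change of a difference; in eight pairs out of ten the change stays at 1.0 kcal/mol or less; for the 82 pairs that can be ranked at B3LYP-D3(BJ)/def2-SVP, the ranking at B3LYP-D3(BJ)/def2-TZVP is the same in 77, reversed in none and too close to call in 5; the pairs counted for the class include this pair.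

For one more pair from the class, take the difference as it stands at B3LYP-D3(BJ)/def2-SVP and use that value at B3LYP-D3(BJ)/def2-TZVP: eight pairs out of ten stay within 1.0 kcal/mol; the ranking is kept in 77 of 82 ranked pairs; single reaction energies are shifted at least twice as much, 4.9 kcal/mol against 0.6 kcal/mol in the median; the counts compare one setting with the other and give no verdict on either level.

In this pair the difference is the same to the tenth at both settings, within the rule's 1.0 kcal/mol; and the bromo member keeps the lower reaction energy from B3LYP-D3(BJ)/def2-SVP to B3LYP-D3(BJ)/def2-TZVP.

How often such an estimate holds was counted on some computed cases of the class; for further cases it may hold less often.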